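Look at what sits on the reacting atoms in `O=[C:3]=[CH2:8].CS[C:4]#[C:2]C>>CS[C:4]1=[C:2](C)[C:3](=O)[CH2:8]1`. C3 is the middle carbon of the ketene: it carries the oxygen and is double-bonded to C8, a methylene end with two hydrogens. On the alkyne, C4 bears the methylthio group through its sulfur, C2 bears a methyl group, and a triple bond joins the two. The step drawn here, read from left to right, is a [2+2] cycloaddition of a ketene with an alkyne to a cyclobutenone. C8-C4 forms and C3-C2 forms, so C8 ends up on the sulfur-bearing carbon and C3 on the methyl-bearing one. C8-C3 drops to a single bond. The drawn ring then keeps a double bond between C2 and C4 and a carbonyl group at C3.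

From these structures the forecaster reasoned that C3 was strongly electrophilic. It thought the methylthio group pushed electron density onto C2, which would make C2 the nucleophilic end that reaches for C3. The forecaster argued that the sulfur group should lower the barrier by making C2 more nucleophilic and by easing positive charge at C4. The forecaster reasoned that two new carbon-carbon single bonds would replace one pi bond of the ketene and one of the alkyne. It expected the alkyne pi bond to be weak beside those single bonds, and it thought the sulfur lone pair feeding into the conjugated enone should help the product.

How high is the climb to the saddle point where C8-C4 and C3-C2 are forming? To answer that, one convention comes first: energies are given in electronic energy at ωB97M-V/def2-TZVP//B3LYP-D3(BJ)/def2-SVP in the gas phase, unless something else is named, and a barrier is counted from the separated molecules. The calculation finds a barrier of 23.3 kcal/mol in electronic energy above the separated molecules at ωB97M-V/def2-TZVP//B3LYP-D3(BJ)/def2-SVP in the gas phase. The blind forecast of 20.0 kcal/mol for the barrier in electronic energy above the separated molecules at ωB97M-V/def2-TZVP//B3LYP-D3(BJ)/def2-SVP in the gas phase came out 3.3 kcal/mol too low.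

How much does that figure depend on the method? Turning to the level of theory, the barrier in electronic energy above the separated molecules in the gas phase, always with the saddle point and the minima on both sides as optimised at B3LYP-D3(BJ)/def2-SVP, comes to 14.7 kcal/mol at B3LYP-D3(BJ)/def2-SVP, 23.0 kcal/mol at M06-2X/6-31G(d), 12.7 kcal/mol at PBE0-D3(BJ)/def2-SVP, 13.8 kcal/mol at PBE0-D3(BJ)/def2-TZVP and 23.3 kcal/mol at ωB97M-V/def2-TZVP. Taking the shifts one at a time, in electronic energy in the gas phase, the change from B3LYP-D3(BJ)/def2-SVP to M06-2X/6-31G(d)//B3LYP-D3(BJ)/def2-SVP raises the barrier, counted from the separated molecules, by 8.3 kcal/mol. The next comparison starts from the same place: in electronic energy in the gas phase, the change from B3LYP-D3(BJ)/def2-SVP to PBE0-D3(BJ)/def2-SVP//B3LYP-D3(BJ)/def2-SVP lowers the barrier, counted from the separated molecules, by 2.0 kcal/mol. Last in this series, in electronic energy in the gas phase, the change from B3LYP-D3(BJ)/def2-SVP to PBE0-D3(BJ)/def2-TZVP//B3LYP-D3(BJ)/def2-SVP moves the barrier, counted from the separated molecules, by 0.9 kcal/mol, which counts as about the same.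

Solvent comes at the end of the variations. Going from the gas phase to a conductor-like polarizable continuum model of acetonitrile at B3LYP-D3(BJ)/def2-SVP, in electronic energy, lowers the barrier, counted from the separated molecules, by 4.8 kcal/mol, and going from the gas phase to the SMD (solvation model based on density) continuum model of acetonitrile at B3LYP-D3(BJ)/def2-SVP, in electronic energy, lowers the barrier, counted from the separated molecules, by 4.1 kcal/mol. Moving to the other solvent, going from the gas phase to a conductor-like polarizable continuum model of toluene at B3LYP-D3(BJ)/def2-SVP, in electronic energy, lowers the barrier, counted from the separated molecules, by 2.3 kcal/mol, and going from the gas phase to the SMD (solvation model based on density) continuum model of toluene at B3LYP-D3(BJ)/def2-SVP, in electronic energy, lowers the barrier, counted from the separated molecules, by 2.0 kcal/mol.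

Where does the step lead? The product is `CSC1=C(C)C(=O)C1`, a four-membered ring that carries the methylthio group, the methyl group and the carbonyl group. The path closes with a reaction energy of -37.9 kcal/mol in electronic energy between the minima at the two ends of the path at ωB97M-V/def2-TZVP//B3LYP-D3(BJ)/def2-SVP in the gas phase. Its two ends also stand at a reaction energy of -39.4 kcal/mol in electronic energy between the minima at the two ends of the path at B3LYP-D3(BJ)/def2-SVP in the gas phase. The remaining figure is a reaction energy of -42.4 kcal/mol in electronic energy between the separate, relaxed molecules of the two sides at ωB97M-V/def2-TZVP//B3LYP-D3(BJ)/def2-SVP in the gas phase. The blind forecast of -48.0 kcal/mol for the reaction energy in electronic energy between the separate, relaxed molecules of the two sides at ωB97M-V/def2-TZVP//B3LYP-D3(BJ)/def2-SVP in the gas phase came out 5.6 kcal/mol too low.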